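`C[c:3]1[n:8][cH:5][c:4](C)[cH:6][n:7]1`

Let us start with the bonds, named by their labels. One bond is made: C5-N7 forms, across the six-membered ring. Nothing on the board is broken outright. The rest is a reshuffling of the ring's bond orders, and we come to what the drawing shows of that in a moment.

Here is the reactant, `C[c:3]1[n:8][cH:5][c:4](C)[cH:6][n:7]1`, a six-membered ring with two nitrogens, N7 and N8, both attached to C3, which carries a methyl group. C4 carries the other methyl group and is flanked by C5 and C6, each bearing a hydrogen. The product is `C[C:3]1=[N:8][CH:5]2[N:7]1[CH:6]=[C:4]2C`. In it C5 is bonded to N7 as well as to N8 and C4, so the old ring is divided into two four-membered rings that share the new bond. One ring holds C3, N8, C5 and N7. The other holds C4, C5, N7 and C6. In the drawn product C3-N8 is a double bond and C4-C6 is a double bond, while C5 has only single bonds to its ring neighbours and N7 has three single bonds.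

The reacting atoms at the transition state form a ring of four atoms.

So what do we want to know? How long is the contact between C5 and N7 at the points we can look at along the path, and how much bond is there? Where on the path does the transition state lie? And how high is the climb?

We need conventions before any number goes on the board. For the bonding, the bond orders are of Wiberg's kind, in the IAO basis. For the energies, the level is B3LYP-D3(BJ)/def2-SVP in the gas phase and the energies are given in electronic energy, unless something else is named; a barrier is counted from the minimum at the reactant end of the path.

Now we walk from the reactant end. The thing to look at is the distance across the ring between C5 and N7, and the energy that goes with it. At our opening point, 6% into the stretch of the path in which the bonds change, the electronic energy at B3LYP-D3(BJ)/def2-SVP in the gas phase stands at 100.9 kcal/mol above the minimum at the reactant end of the path; C5-N7 is 2.16 Å long (bond order 0.20).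

Next we ask where the top is. The calculation finds that the transition state lies at 24% of the stretch of the path in which the bonds change. Does that count as early or late on the scale of the bond changes? Here judged by how far the bond changes have come, the transition state is early.

Beyond the top we keep our eyes on the same pair of atoms, and we ask how much of the new bond is in place. As a marker on the way, C5-N7 is half changed at 39% of the stretch of the path in which the bonds change. Then we stop again a little further on, where 52% into the stretch of the path in which the bonds change, the electronic energy at B3LYP-D3(BJ)/def2-SVP in the gas phase stands at 98.6 kcal/mol above the minimum at the reactant end of the path; C5-N7 is 1.88 Å long (bond order 0.63).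

Does anything interrupt the path between the two ends? According to the calculation, the path has a single stage.

That leaves the height of the climb. For the path we have just walked the calculation gives a barrier of 102.0 kcal/mol in electronic energy above the minimum at the reactant end of the path at B3LYP-D3(BJ)/def2-SVP in the gas phase. Beside it, on the same geometries, the calculation gives a barrier of 96.9 kcal/mol in electronic energy above the minimum at the reactant end of the path at ωB97M-V/def2-TZVP//B3LYP-D3(BJ)/def2-SVP in the gas phase.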